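Which bonds have to be made and broken, by their atom labels, in `COC(=O)c1ccc([C@@H:3]2[CH:2]=[CH:9][CH2:7][O:8][S@@:1]2=O)cc1>>COC(=O)c1ccc(/[CH:3]=[CH:2]\[CH:9]=[CH2:7])cc1.O=[S:1]=[O:8]`?

The step drawn here, read from left to right, is a retro-hetero-Diels-Alder loss of sulfur dioxide from a sultine to a diene.

Two bonds break: C3-S1 and C7-O8. No bond joins two atoms that stand apart on the left-hand side. The remaining changes lie in bonds already present: C3-C2 rises to a double bond, C9-C7 rises to a double bond, C2-C9 drops to a single bond, and O8-S1 rises to a double bond.

What is the molecule on the left? It is a six-membered ring of S1, C3, C2, C9, C7 and O8, in that order, closed by the bond from O8 back to S1. S1 carries a further oxygen, unlabelled and doubly bonded, and is a stereocentre, as is C3.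

What sits at the reacting atoms? C3 bears one hydrogen and a benzene ring, whose para position holds a methyl ester group. C2 and C9 each bear one hydrogen, and C7 is a methylene group.

What stands on the right? There are two separate molecules. One is a conjugated diene, a chain of four carbons running C3, C2, C9, C7, with C7 as its methylene end and the aryl ring on C3. Across the C3-C2 double bond, the aryl ring and C9 stand cis as drawn. The other is sulfur dioxide, in which S1 holds O8 and the unlabelled oxygen, each by a double bond. Neither molecule has a stereocentre.

Both levels are run on one set of geometries, from B3LYP-D3(BJ)/def2-SVP; the comparison is of electronic energies in the gas phase; a reaction energy is the difference between the separate, relaxed molecules of the two sides.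

For this step the calculation gives a reaction energy of 6.3 kcal/mol at B3LYP/def2-SVP and of 14.4 kcal/mol at B3LYP-D3(BJ)/def2-SVP: the reaction energy shifts by +8.1 kcal/mol.

In this class, with 326 steps counted, the median shift is +7.7 kcal/mol, with eight of ten between +6.0 kcal/mol and +8.9 kcal/mol; this step is among those counted and lies inside that span.

For a further step of this class, the reaction energy at B3LYP-D3(BJ)/def2-SVP is estimated as the one at B3LYP/def2-SVP plus 7.7 kcal/mol, usually to within 1.7 kcal/mol, as far as that span reaches from the median; it is the shift's spread that the margin measures: how near either level comes to the true value is another matter.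

This step by the rule: 6.3 kcal/mol plus 7.7 kcal/mol comes to 14.0 kcal/mol; the value computed at B3LYP-D3(BJ)/def2-SVP is 14.4 kcal/mol, a gap of 0.4 kcal/mol, inside the margin.

How often such an estimate holds was counted on some computed cases of the class; for further cases it may hold less often.

The def2-SVP basis is too small for the bonds of oxidised sulfur. This step's reaction energy is better taken from ωB97M-V/def2-TZVP, which on the same geometries gives +8.6 kcal/mol.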